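The forecaster thought about charge before anything else. The two sides of the step are `c1c([C@H](CC[N:9](CCC[CH2:8][Br:6])C2CCN(CC2)c2c(C(F)(F)F)cc([N+](=O)[O-])cc2)O)ccc(c1)C#N>>c1(C#N)ccc([C@@H](O)CC[N+:9]2(C3CCN(c4c(C(F)(F)F)cc(cc4)[N+](=O)[O-])CC3)CCC[CH2:8]2)cc1.[Br-:6]`.

As drawn, the step is a displacement of bromide by an amine of the same chain, which closes a ring.

On the left, N9 is a neutral tertiary nitrogen, and C8 is the carbon at the tip of its four-carbon chain, bonded to Br6. On the right stand a cation, with a positive nitrogen in a five-membered ring, and a bromide ion. N9-C8 forms and C8-Br6 breaks.

What should such a step cost? The forecaster reasoned that a neutral molecule would become separated charges in the gas phase, and that this would make the transition state costly and fairly late. It reasoned that bromide would have to leave largely through its attraction to the developing ammonium centre.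

What should ease that cost? The forecaster argued that a primary carbon, a good leaving group and a tether holding the nitrogen close would all lower the barrier. It judged that the alkyl groups on N9 would help as well. It thought that the groups around N9 would raise the barrier, and that a short tether would raise it too, since attack could not be perfectly linear.

How far should the two bonds stretch? The forecaster expected the C8-Br6 bond to be stretched strongly at a late transition state. It expected the forming N9-C8 bond to be clearly longer than in the product.

Now the calculation. The source of both energies and geometries is a neural network potential, OrbMol v2. Gas-phase electronic energy is meant, counted from the path's first minimum.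

How high is the climb? The computation shows a 23.3 kcal/mol barrier. The blind guess of 24.0 kcal/mol for the barrier lay 0.7 kcal/mol too high. The path was followed from one initial conformer.

What separates reactant and product in energy? The step carries a -4.7 kcal/mol reaction energy, between the path's two minima, where the products remain together as an ion pair.

Next come the bonds themselves. The bond orders are Wiberg values, by GFN2-xTB. The saddle point carries N9-C8 with a bond order of 0.29 in the transition state and C8-Br6 with a bond order of 0.57. By these bond orders, the transition state lies earlier than the forecaster expected.

That leaves the lengths, beginning with the bond that breaks. The reactant has C8-Br6 measuring 1.95 Å in the path's first minimum. The computed saddle point shows C8-Br6 at 2.49 Å at the saddle point. The guess of 2.55 Å for C8-Br6 lay 0.06 Å too long.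

The bond that forms comes next. The product holds N9-C8 at 1.53 Å at the end of the path. In the saddle point stands N9-C8 at 2.08 Å at the saddle. The guess of 2.05 Å for N9-C8 ended up 0.03 Å too short. The potential was built to copy ωB97M-V in def2-TZVPD.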